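`O=[S@:6](C(F)F)[O:8][CH2:2][CH:7]=[CH2:3]`

The ring of atoms in which the bonds change has five members at the saddle point, S6, O8, C2, C7 and C3, in the reaction `O=[S@:6](C(F)F)[O:8][CH2:2][CH:7]=[CH2:3]>>O=[S:6](C(F)F)([CH2:3][CH:7]=[CH2:2])=[O:8]`. As drawn, from left to right, this step is a [2,3] rearrangement of an allyl sulfinate to an allyl sulfone. In the reactant `[CH2:3]=[CH:7][CH2:2][O:8][S@:6](=O)C(F)F`, the stereocentre S6 bears a doubly bonded oxygen, a difluoromethyl group and O8, which links it to the methylene carbon C2. C2 is joined to the methine carbon C7, and C7 carries the terminal methylene carbon C3 through a double bond. C3-S6 forms and C2-O8 breaks. C3-C7 drops to a single bond, C7-C2 rises to a double bond, and O8-S6 rises to a double bond. In the product `[CH2:2]=[CH:7][CH2:3][S:6](=O)(=[O:8])C(F)F`, S6 bears two doubly bonded oxygens and the new bond to C3, and C2 is now the terminal methylene carbon. Both barriers count from the reactant at its lowest located minimum, at B3LYP-D3(BJ)/def2-SVP in the gas phase, with geometries and harmonic frequencies of that level; in this class one molecule passes through the saddle point. A barrier with zero-point energy is the electronic barrier plus the change in the energy that vibrations retain at absolute zero. This step shows 35.2 kcal/mol as electronic barrier and 34.0 kcal/mol with zero-point energy, hence a correction of -1.2 kcal/mol. In the 98 steps counted for this class the median correction is -1.2 kcal/mol, four in five from -1.5 kcal/mol to -0.9 kcal/mol; this step's correction lies inside that range. For a further step of the class: its electronic barrier less 1.2 kcal/mol, margin 0.3 kcal/mol: enough in at least four of five counted steps. For this step the median correction gives 34.0 kcal/mol, the computed barrier 34.0 kcal/mol: a gap of 0.0 kcal/mol, inside the margin.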